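Start with what sits around the bonds that must go. The ring of `O=[c:7]1[o:3][c:1](-c2ccc(F)s2)[n:4][s:9]1` has five atoms: C1, N4, S9, C7 and O3. C1 carries the fluorothiophene ring and is bonded to O3 and N4. C7 stands between O3 and S9 and carries the carbonyl oxygen outside the ring. N4 and S9 are joined to each other.

Drawn as a whole, the step is `O=[c:7]1[o:3][c:1](-c2ccc(F)s2)[n:4][s:9]1>>O=[C:7]=[O:3].Fc1ccc([C:1]#[N+:4][S-:9])s1`. The step drawn here, read from left to right, is a loss of carbon dioxide from a 1,3,4-oxathiazol-2-one to a nitrile sulfide.

Two bonds break: C1-O3 and S9-C7. C7-O3 rises to a double bond in the carbon dioxide. C1-N4 is drawn as a triple bond in the other product. The carbonyl oxygen stays on C7, so C7 and its two oxygens leave as carbon dioxide. C1, N4 and S9 stay joined in a chain that keeps the thiophene on C1.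

The forecaster reasoned that the ester-like and thioester-like stabilization of the ring would be lost as the two bonds broke in one event. Carbon dioxide was expected to ease that cost, since its strong double bonds should be largely preformed at the saddle point. The forecaster also expected the thiophene to spread charge in the forming dipole and to lower the barrier. The forecaster judged that very stable carbon dioxide would be set against a reactive dipole with a weak nitrogen-sulfur bond. That balance should leave the products somewhat above the reactant.

Now the question is how high the climb goes. For what comes next, the level is ωB97M-V/def2-TZVP//B3LYP-D3(BJ)/def2-SVP in the gas phase and the energies are given in electronic energy, unless something else is named; a barrier is counted from the reactant at its lowest located minimum. The calculation gives a barrier in electronic energy above the reactant at its lowest located minimum at ωB97M-V/def2-TZVP//B3LYP-D3(BJ)/def2-SVP in the gas phase that comes to 42.8 kcal/mol. On that height, the blind forecast of 32.0 kcal/mol for the barrier in electronic energy above the reactant at its lowest located minimum at ωB97M-V/def2-TZVP//B3LYP-D3(BJ)/def2-SVP in the gas phase was 10.8 kcal/mol too low.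

Next come the same structures under other methods. Keeping the structures of the saddle point and of the minima on both sides as B3LYP-D3(BJ)/def2-SVP gave them, the barrier in electronic energy above the reactant at its lowest located minimum in the gas phase is 34.6 kcal/mol at B3LYP-D3(BJ)/def2-SVP, 35.4 kcal/mol at B3LYP-D3(BJ)/6-31G(d), 39.4 kcal/mol at M06-2X/6-311+G(d,p) and 42.8 kcal/mol at ωB97M-V/def2-TZVP. Two of these changes are worth spelling out. In electronic energy in the gas phase, the change from B3LYP-D3(BJ)/def2-SVP to B3LYP-D3(BJ)/6-31G(d)//B3LYP-D3(BJ)/def2-SVP moves the barrier, counted from the reactant at its lowest located minimum, by 0.8 kcal/mol, which counts as about the same. In electronic energy in the gas phase, the change from B3LYP-D3(BJ)/def2-SVP to M06-2X/6-311+G(d,p)//B3LYP-D3(BJ)/def2-SVP raises the barrier, counted from the reactant at its lowest located minimum, by 4.8 kcal/mol.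

Last comes the surrounding medium, with two solvents and two models for each. Going from the gas phase to a conductor-like polarizable continuum model of acetonitrile at B3LYP-D3(BJ)/def2-SVP, in electronic energy, lowers the barrier, counted from the reactant at its lowest located minimum, by 1.2 kcal/mol, and going from the gas phase to the SMD (solvation model based on density) continuum model of acetonitrile at B3LYP-D3(BJ)/def2-SVP, in electronic energy, lowers the barrier, counted from the reactant at its lowest located minimum, by 1.1 kcal/mol. Going from the gas phase to a conductor-like polarizable continuum model of toluene at B3LYP-D3(BJ)/def2-SVP, in electronic energy, moves the barrier, counted from the reactant at its lowest located minimum, by 0.6 kcal/mol, which counts as about the same, and going from the gas phase to the SMD (solvation model based on density) continuum model of toluene at B3LYP-D3(BJ)/def2-SVP, in electronic energy, moves the barrier, counted from the reactant at its lowest located minimum, by 0.8 kcal/mol, which counts as about the same.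

That leaves where the step leads. The path closes with a reaction energy of 18.4 kcal/mol in electronic energy between the minima at the two ends of the path at ωB97M-V/def2-TZVP//B3LYP-D3(BJ)/def2-SVP in the gas phase. Its ends also show a reaction energy of 8.2 kcal/mol in electronic energy between the minima at the two ends of the path at B3LYP-D3(BJ)/def2-SVP in the gas phase. The two sides come to a reaction energy of 22.7 kcal/mol in electronic energy between the separate, relaxed molecules of the two sides at ωB97M-V/def2-TZVP//B3LYP-D3(BJ)/def2-SVP in the gas phase. The blind forecast of 6.0 kcal/mol for the reaction energy in electronic energy between the separate, relaxed molecules of the two sides at ωB97M-V/def2-TZVP//B3LYP-D3(BJ)/def2-SVP in the gas phase was 16.7 kcal/mol too low.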